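Bonds to track in `C[N+:6]([B-:2](F)(F)[CH2:5][C:1](c1cccnc1)=[CH2:7])=[CH2:4]>>C[N:6]([B:2](F)F)[CH2:4][CH2:7][C:1](c1cccnc1)=[CH2:5]`: C7-C4 has to form and C5-B2 has to break. The step drawn here, read from left to right, is a transfer of the allyl group from boron to the imine carbon within the adduct of an allylborane with an imine, over a ring of six, giving an aminoborane.

Reading the drawing: C7 is the terminal methylene of the double bond to C1, and C1 also carries the pyridine ring. C5 is the methylene linking C1 to B2. B2 bears two fluorines and N6, while N6 bears a methyl group and the double bond to C4. The path C7, C1, C5, B2, N6, C4 leads back to C7 through the new bond, so a ring of six atoms closes. C1-C5 rises to a double bond, C7-C1 drops to a single bond, and N6-C4 drops to a single bond. B2-N6 is drawn single on both sides. The formal minus on B2 and the formal plus on N6 are both gone in the product.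

Open questions for me: how long are C7-C4 and C5-B2 at the saddle point, how far has each moved, does charge shift on the carbons of the new bond, and how high is the climb?

The bond orders are of Wiberg's kind, in the IAO basis and the charges are IAO charges, at B3LYP-D3(BJ)/def2-SVP.

The saddle point has the six ring atoms in a chair, with 2.10 Å for C7-C4 and 1.76 Å for C5-B2 at the transition state. For scale, the end points are C7-C4 at 1.55 Å at the product end of the path and C5-B2 at 1.65 Å at the reactant end of the path. How far has each bond come? C7-C4 stands at 41% of its change in bond order at the transition state, and C5-B2 stands at 22% of its change in bond order. Along the path C7-C4 changes before C5-B2. On the allyl part, the saddle point has a C1-C5 bond order of 1.21 at the transition state and a C7-C1 bond order of 1.44. Around nitrogen, it has an N6-C4 bond order of 1.43 and a B2-N6 bond order of 0.83.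

Charge on the new bond's carbons: the calculation has C4 with a charge of -0.05 e at the reactant end of the path and C4 with a charge of -0.09 e at the transition state. Its partner appears as C7 with a charge of -0.34 e at the reactant end of the path and C7 with a charge of -0.31 e at the transition state.

Where does the saddle point lie between the two ends? The transition state is early. And is there any intermediate stop on the way? The path has a single stage.

Now the energies. Unless something else is named, barriers are counted from the reactant at its lowest located minimum and given in free energy (low modes after Grimme, 1 atm), in the gas phase, at PBE0-D3(BJ)/def2-TZVP//B3LYP-D3(BJ)/def2-SVP. The climb comes out as a 4.1 kcal/mol barrier at PBE0-D3(BJ)/def2-TZVP//B3LYP-D3(BJ)/def2-SVP in the gas phase, in free energy (low modes after Grimme, 1 atm), above the reactant at its lowest located minimum. Where does the step end? The calculation places it at a -23.2 kcal/mol reaction energy at PBE0-D3(BJ)/def2-TZVP//B3LYP-D3(BJ)/def2-SVP in the gas phase, in free energy (low modes after Grimme, 1 atm), between the reactant and the product, each at its lowest located minimum.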